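The question is how high the barrier of the step `COCc1cc[c:4]([O:6][C:9](C)=[S:3])cc1>>COCc1cc[c:4]([S:3][C:9](C)=[O:6])cc1` stands, and how that figure changes with the way it is quoted.

The bond C4-S3 has to form and the bond C4-O6 has to break, with the ring carbon C4 trading O6 for S3. In the same step, O6-C9 rises to a double bond and C9-S3 drops to a single bond. The step drawn here, read from left to right, is a 1,3 shift of an aryl group from oxygen to sulfur in O-aryl thiono compounds. Two matters are open: how high does the saddle point stand above the reactant, and what happens to that height when the kind of energy, the level or the medium is exchanged?

What follows is electronic energy at ωB97M-V/def2-TZVP on geometries from B3LYP-D3(BJ)/def2-SVP in the gas phase, with each barrier counted from the reactant at its lowest located minimum, wherever nothing else is named. On this footing the step faces a barrier of 44.3 kcal/mol above the reactant at its lowest located minimum, in electronic energy at ωB97M-V/def2-TZVP//B3LYP-D3(BJ)/def2-SVP in the gas phase.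

Does the number move once the nuclei carry their zero-point energy? The step then shows a barrier of 42.5 kcal/mol above the reactant at its lowest located minimum, in electronic energy with zero-point energy at ωB97M-V/def2-TZVP//B3LYP-D3(BJ)/def2-SVP in the gas phase. And with the thermal terms of the enthalpy? Here the step shows a barrier of 42.5 kcal/mol above the reactant at its lowest located minimum, in enthalpy at ωB97M-V/def2-TZVP//B3LYP-D3(BJ)/def2-SVP in the gas phase. Turning to free energy, the harmonic treatment yields a barrier of 42.8 kcal/mol above the reactant at its lowest located minimum, in free energy (harmonic, 1 atm) at ωB97M-V/def2-TZVP//B3LYP-D3(BJ)/def2-SVP in the gas phase. With the low modes treated after Grimme, the value becomes a barrier of 42.6 kcal/mol above the reactant at its lowest located minimum, in free energy (low modes after Grimme, 1 atm) at ωB97M-V/def2-TZVP//B3LYP-D3(BJ)/def2-SVP in the gas phase. For a dissolved species, the standard state of a free energy is the fixed concentration to which that species is referred. Referred to that state, the harmonic treatment yields a barrier of 42.8 kcal/mol above the reactant at its lowest located minimum, in free energy (harmonic, 1 M) at ωB97M-V/def2-TZVP//B3LYP-D3(BJ)/def2-SVP in the gas phase, and the treatment of low modes yields a barrier of 42.6 kcal/mol above the reactant at its lowest located minimum, in free energy (low modes after Grimme, 1 M) at ωB97M-V/def2-TZVP//B3LYP-D3(BJ)/def2-SVP in the gas phase.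

How does the height respond to the level of theory, with the same geometries kept? Set side by side, the barrier in electronic energy above the reactant at its lowest located minimum in the gas phase, always with the saddle point and the minima on both sides as optimised at B3LYP-D3(BJ)/def2-SVP, comes to 42.2 kcal/mol at B3LYP-D3(BJ)/def2-SVP, 47.0 kcal/mol at M06-2X/def2-TZVP, 43.2 kcal/mol at PBE0-D3(BJ)/def2-SVP and 44.3 kcal/mol at ωB97M-V/def2-TZVP. Taken against the level of the geometries, from B3LYP-D3(BJ)/def2-SVP to M06-2X/def2-TZVP//B3LYP-D3(BJ)/def2-SVP the barrier, counted from the reactant at its lowest located minimum, rises by 4.8 kcal/mol; both barriers are in electronic energy in the gas phase. In the second comparison, from B3LYP-D3(BJ)/def2-SVP to PBE0-D3(BJ)/def2-SVP//B3LYP-D3(BJ)/def2-SVP the barrier, counted from the reactant at its lowest located minimum, moves by 1.0 kcal/mol: the two values count as about the same; both barriers are in electronic energy in the gas phase.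

What does a surrounding continuum do to the height? In the first pair of calculations, at B3LYP-D3(BJ)/def2-SVP, in electronic energy, a conductor-like polarizable continuum model of acetonitrile in place of the gas phase moves the barrier, counted from the reactant at its lowest located minimum, by 0.1 kcal/mol: the two values count as about the same, and at B3LYP-D3(BJ)/def2-SVP, in electronic energy, the SMD (solvation model based on density) continuum model of acetonitrile in place of the gas phase moves the barrier, counted from the reactant at its lowest located minimum, by 0.1 kcal/mol: the two values count as about the same. In the second pair, at B3LYP-D3(BJ)/def2-SVP, in electronic energy, a conductor-like polarizable continuum model of toluene in place of the gas phase moves the barrier, counted from the reactant at its lowest located minimum, by 0.0 kcal/mol: the two values count as about the same, and at B3LYP-D3(BJ)/def2-SVP, in electronic energy, the SMD (solvation model based on density) continuum model of toluene in place of the gas phase moves the barrier, counted from the reactant at its lowest located minimum, by 0.1 kcal/mol: the two values count as about the same.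

What remains is the energy of the end point, `COCc1ccc(SC(C)=O)cc1`, counted from `COCc1ccc(OC(C)=S)cc1`. The step has a reaction energy of -11.9 kcal/mol between the minima at the two ends of the path, in electronic energy at ωB97M-V/def2-TZVP//B3LYP-D3(BJ)/def2-SVP in the gas phase. The step shows a reaction energy of -10.9 kcal/mol between the minima at the two ends of the path, in electronic energy at B3LYP-D3(BJ)/def2-SVP in the gas phase.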